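Two bonds have to be made in `CC(=O)/[CH:2]=[N+:5](\C)[CH2-:4].C=CC[CH:8]=[CH2:1]>>C=CC[C@@H:8]1[C@H:2](C(C)=O)[N:5](C)[CH2:4][CH2:1]1`: C2-C8 and C4-C1. No bond is drawn as breaking, and C8-C1 and C2-N5 each drop to a single bond. The reactant `CC(=O)/[CH:2]=[N+:5](\C)[CH2-:4]` is a chain of three atoms, C2, N5 and C4: N5 carries a methyl group and the formal positive charge, C4 is a methylene end with the formal negative charge, and C2 carries one hydrogen and an acetyl group. The other reactant, `C=CC[CH:8]=[CH2:1]`, holds two carbon-carbon double bonds separated by one methylene group. C8-C1 is the double bond that reacts, with C1 as its terminal carbon and C8 as the carbon that carries the allyl group. C2 ends up bonded to C8 and C4 to C1, which links C2, N5, C4, C1 and C8 into a ring. The product `C=CC[C@H]1CCN(C)[C@H]1C(C)=O` contains a five-membered ring with one nitrogen atom; the allyl group and the acetyl group stand on neighbouring ring carbons, and the allyl group keeps its own double bond.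

As drawn, from left to right, this step is a 1,3-dipolar cycloaddition of an azomethine ylide to an alkene. The transition state on this path has the endo shape, with allyl as the reference group, and the s-cis shape at the carbonyl group on C2. For all that comes, energies are given in electronic energy at B3LYP-D3(BJ)/def2-SVP in the gas phase and a barrier is counted from the complex of the two partners, unless something else is named. Likewise, by bond order is meant the Wiberg bond order in the IAO basis.

The pairs of atoms to look at are C2 with C8 and C4 with C1. In the calculation, the point at 3% of the stretch of the path in which the bonds change has an electronic energy at B3LYP-D3(BJ)/def2-SVP in the gas phase of 2.2 kcal/mol above the complex of the two partners, with 2.85 Å for C2-C8 (bond order 0.06), 2.78 Å for C4-C1 (0.07). Where does the transition state lie along this stretch? 41% of the stretch of the path in which the bonds change lies before the transition state. How high does the transition state stand? The calculation gives a barrier of 7.5 kcal/mol at B3LYP-D3(BJ)/def2-SVP in the gas phase, in electronic energy, above the complex of the two partners. Beside it stands a barrier of 10.0 kcal/mol at ωB97M-V/def2-TZVP//B3LYP-D3(BJ)/def2-SVP in the gas phase, in electronic energy, above the complex of the two partners. How far has the making of C2-C8 and C4-C1 come at the transition state? At the transition state the two forming bonds stand, on average, at 31% of their change in bond order; under 40% counts as early and over 60% as late, so it is early; the per cent of the stretch measures something else, the place on the way. The path runs in one stage.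

The bonds to look at next are again C2-C8 and C4-C1. The point at 99% of the stretch of the path in which the bonds change has an electronic energy at B3LYP-D3(BJ)/def2-SVP in the gas phase of 28.7 kcal/mol below the complex of the two partners, with 1.77 Å for C2-C8 (bond order 0.84), 1.57 Å for C4-C1 (0.97). The path goes on beyond the point at 99% of that stretch: the energy there is still 11.0 kcal/mol above the minimum at the product end of the path. The step comes out with a -39.7 kcal/mol reaction energy at B3LYP-D3(BJ)/def2-SVP in the gas phase, in electronic energy, between the minima at the two ends of the path. For steps of this kind the more reliable ωB97M-V/def2-TZVP puts the reaction energy about 9 kcal/mol lower than B3LYP-D3(BJ)/def2-SVP does, which would make it about -49 kcal/mol for this step.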